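The bonds to be made and broken, named by their atom labels, stand in the reaction as drawn: `[CH3:7][OH:6].C[C:8](c1c(F)c(F)c(F)c(F)c1F)=[O:4]>>[CH2:7]=[O:6].C[C@H:8](c1c(F)c(F)c(F)c(F)c1F)[OH:4]`. The step drawn here, read from left to right, is an uncatalysed transfer of two hydrogens from an alcohol to a carbonyl group.

Which molecule gives up the two hydrogens? The alcohol `[CH3:7][OH:6]`, methanol, has one carbon, C7, bearing three hydrogens, and one oxygen, O6, bearing one hydrogen, H6. One of the three hydrogens on C7 is called H7 here. The H7-C7 bond breaks, and the O6-H6 bond breaks.

Which molecule takes them up? The ketone `C[C:8](=[O:4])c1c(F)c(F)c(F)c(F)c1F` carries a methyl group and a pentafluorophenyl ring on its carbonyl carbon, C8: a six-membered carbon ring with a fluorine on each of the five positions left free. C8 is doubly bonded to O4, and neither of these two atoms bears a hydrogen. Both reactants are neutral as drawn.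

Where does each hydrogen end up? H7 passes from carbon to carbon, and the H7-C8 bond forms. H6 passes from oxygen to oxygen, and the H6-O4 bond forms. The two molecules exchange these hydrogens and nothing else: no bond joins their heavy atoms.

What becomes of the two carbon-oxygen bonds? C7-O6 rises to a double bond, and C8-O4 drops to a single bond.

What is new in the products? C7 and O6 now make up `[CH2:7]=[O:6]`, formaldehyde, with two hydrogens left on C7. The ketone has become the secondary alcohol `C[C@@H:8]([OH:4])c1c(F)c(F)c(F)c(F)c1F`: C8 now bears the former H7, O4 bears the former H6, and C8 is a stereocentre, drawn with one configuration.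

Both barriers are electronic energies in the gas phase, counted from the separated molecules, on geometries from B3LYP-D3(BJ)/def2-SVP. This step's barrier reads 31.2 kcal/mol at M06-2X/def2-TZVP and 32.2 kcal/mol at ωB97M-V/def2-TZVP, a move by +1.0 kcal/mol. Over 123 steps of the class, computed alike, that change has a median of +1.3 kcal/mol; its middle eight tenths run from +1.0 kcal/mol to +1.6 kcal/mol: this step lies at the lower edge of that span. A next step of this class computed alike: its barrier at M06-2X/def2-TZVP plus the class's median, give or take 0.3 kcal/mol, is what to expect at ωB97M-V/def2-TZVP: it held in eight of ten or more of these steps. For this step the sum is 32.5 kcal/mol and the barrier at ωB97M-V/def2-TZVP 32.2 kcal/mol: 0.3 kcal/mol apart, within the allowance; without the median added the miss is 1.0 kcal/mol; this step is one of the 123 steps counted.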